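How far has the new nitrogen-nitrogen bond come when an open diazo hydrazone reaches the top of its path to a five-membered ring? The reactant `C[C:9](=[N+:5]=[N-:8])/[C:1](C)=[N:2]/N` carries a diazo group on C9, with N5 as the inner nitrogen, drawn with a positive formal charge, and N8 as the terminal nitrogen, drawn with a negative one. C9 is joined to C1, and C1 is doubly bonded to N2, which bears an amino group. C9 and C1 each carry a methyl group. The chain N8, N5, C9, C1, N2 counts five atoms, so joining its two ends closes a ring of five atoms. The product `C[c:9]1[n:5][n:8][n:2](N)[c:1]1C` shows exactly this ring. As drawn, only one bond is made: N2-N8 forms. No bond of the chain is broken, and what remains is a redistribution of bond order along the chain. Three questions are open. What distance still separates the two nitrogen ends at the top of the path? What share of its bond order has the new bond reached there? Does the ring closure need an intermediate? On the last point, the path runs in one stage. The transition-state geometry has N2-N8 measuring 2.21 Å at the transition state, and the closed ring has N2-N8 measuring 1.34 Å at the product end of the path. For the electronic side, by bond order is meant the Wiberg bond order in the IAO basis, by charge the IAO charge, at B3LYP-D3(BJ)/def2-SVP. The calculation gives N2-N8 with a bond order of 0.32 at the transition state, and N2-N8 stands at 22% of its change in bond order. Along the chain it gives N2-C1 with a bond order of 1.64, C1-C9 with a bond order of 1.16 and N8-N5 with a bond order of 2.14. Do the two ends that meet carry charge of the same sign? The calculation places -0.23 e on N2 at the reactant end of the path and -0.13 e on N8. At the top of the path it finds -0.19 e on N2 at the transition state and -0.08 e on N8. As for the place of this geometry between the two ends of the path, the saddle point is early. What remains is the energy, and here energies are given in electronic energy at ωB97M-V/def2-TZVP//B3LYP-D3(BJ)/def2-SVP in the gas phase, unless something else is named, and a barrier is counted from the minimum at the reactant end of the path. How high is the climb, and where does the step end? For the climb the calculation gives a 10.0 kcal/mol barrier in electronic energy above the minimum at the reactant end of the path at ωB97M-V/def2-TZVP//B3LYP-D3(BJ)/def2-SVP in the gas phase. For the ring closure as a whole it gives a reaction energy of -27.4 kcal/mol in electronic energy between the minima at the two ends of the path at ωB97M-V/def2-TZVP//B3LYP-D3(BJ)/def2-SVP in the gas phase.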